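Groups at the reacting atoms, straight off the drawing `C[C@H](c1ccccc1F)[CH:9]=[O+:7][BH-:6](C)C>>C[C@H](c1ccccc1F)[CH2:9][O:7][B:6](C)C`: B6 carries two methyl groups and H6, and C9 carries one hydrogen of its own plus a carbon side chain.

As drawn, from left to right, this step is a hydride shift from boron to carbon in the Lewis adduct of a borane and a carbonyl compound.

The reactant is a single molecule with boron and oxygen joined from the start. B6 has four bonds, to its two methyl groups, to H6 and to O7, and it is drawn with a formal minus charge. O7 has a double bond to C9 and a single bond to B6, and it is drawn with a formal plus charge. The two formal charges sit on neighbouring atoms, so the molecule as a whole is neutral. The side chain on C9 starts at a stereocentre bonded directly to C9. That carbon bears a methyl group, a hydrogen and an aromatic six-membered ring, and the ring has a fluorine on the carbon next to the point of attachment. None of the side-chain bonds changes in this step.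

Now the changes. H6-C9 forms and B6-H6 breaks. B6 and C9 are both bonded to O7, so H6 passes between two atoms that share one neighbour. C9-O7 drops to a single bond. B6-O7 is drawn as a single bond on both sides. In the product, C9 bears two hydrogens, the stereocentre carbon and O7; O7 is a neutral oxygen with two single bonds; and B6 is a neutral boron with three bonds, to its two methyl groups and O7.

Gas phase, electronic energies, barriers from the reactant at its lowest located minimum; the geometries come from B3LYP-D3(BJ)/def2-SVP.

This step's barrier reads 11.9 kcal/mol at B3LYP-D3(BJ)/def2-SVP and 11.0 kcal/mol at ωB97M-V/def2-TZVP, a move by -0.9 kcal/mol.

Of its class 120 steps are computed alike: for them that move has a median of -1.8 kcal/mol, and eight of ten lie between -2.6 kcal/mol and -0.8 kcal/mol: this step lies inside that span.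

In eight of ten or more of these steps the class's median, added to the barrier at B3LYP-D3(BJ)/def2-SVP, gave the barrier at ωB97M-V/def2-TZVP to within 1.0 kcal/mol: on a next step of the class computed alike allow for that much.

This step's own sum, 10.1 kcal/mol, misses its barrier at ωB97M-V/def2-TZVP by 0.9 kcal/mol: within the allowance; without the median added the miss is 0.9 kcal/mol; this step is one of the 120 steps counted.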